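What has to change, bond by bond, between the two sides of `Clc1ccc([C:6]#[N+:10][N-:5][C:2]2=[C:7]([CH3:9])CCC2)cc1>>Clc1ccc(/[CH:6]=[N:10]/[N:5]=[C:2]2/CCC[C:7]2=[CH2:9])cc1`, and what does the calculation say of that change?

Start with the two bonds that are drawn as made and broken: H9-C6 forms and H9-C9 breaks.

The step drawn here, read from left to right, is a [1,6] shift of hydrogen from a methyl group, cis to the dipole on the far carbon of the vinyl group, to the nitrile carbon of an N-vinyl nitrile imine, giving an azine.

This shift is one of two rival steps of this nitrile imine, and this calculation does not show it to beat the other, ring closure to a 4H-pyrazole.

Now take each molecule in turn. The reactant, `[CH3:9][C:7]1=[C:2]([N-:5][N+:10]#[C:6]c2ccc(Cl)cc2)CCC1`, is the nitrile imine, with a formal plus charge on N10 and a formal minus charge on N5. Its vinyl group is the double bond of a cyclopentene ring, C7-C2, with the dipole on C2. The methyl group that holds H9 is C9, on C7. The product, `[CH2:9]=[C:7]1CCC/[C:2]1=[N:5]/[N:10]=[CH:6]/c1ccc(Cl)cc1`, is the azine, and it carries no formal charge. C6, which bears a para-chlorophenyl group, has no hydrogen in the reactant and holds the former H9 in the product. N10-C6, a triple bond in the reactant, is a double bond in the product. C2-N5 rises to a double bond, and C7-C2 drops to a single bond. C9-C7 rises to a double bond. C9 is then a methylene end, outside the ring.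

Both reaction energies are differences between the reactant and the product, each at its lowest located minimum, product side less reactant side; energies, geometries and harmonic frequencies alike come from B3LYP-D3(BJ)/def2-SVP, gas phase; throughout this class one molecule becomes another.

For this step the calculation gives a reaction energy of -21.6 kcal/mol in electronic energy and of -20.7 kcal/mol with zero-point energy: its correction is +0.9 kcal/mol.

Every vibration keeps some energy even at absolute zero, its zero-point energy, and the correction is the change of that energy; the number of molecules stays the same, so no free motion is traded for vibration: the correction comes from vibrations that have grown stiffer or softer.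

Taking every class together, over 17,607 computed steps in which one molecule becomes another, none larger than 26 non-hydrogen atoms, the median of the corrections is 0.0 kcal/mol and four in five fall between -0.9 kcal/mol and +1.9 kcal/mol; for any such step of a class not counted here the rule by the count of molecules lets the electronic reaction energy stand as the estimate; margin 1.9 kcal/mol.

In this one class 99 steps are counted: median correction +0.7 kcal/mol, four fifths of them between +0.3 kcal/mol and +1.0 kcal/mol; the step told here stands inside that range.

Knowing the class sharpens the estimate: add 0.7 kcal/mol to the electronic reaction energy of a further step to reach the one with zero-point energy, margin 0.4 kcal/mol (how far that range reaches from its median: at least four in five of the counted steps stay within that margin); a margin here is on the correction alone, not on the reaction energy's own accuracy; this class's margin exceeds half of its median correction (0.4 kcal/mol against 0.7 kcal/mol): four in five counted steps are corrected the same way, by anything from +0.3 kcal/mol to +1.0 kcal/mol, so the class's rule gives the sign rather than the amount.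

Worked on this step, the rule by the count of molecules keeps -21.6 kcal/mol; the calculation has -20.7 kcal/mol; the two lie 0.9 kcal/mol apart, inside the count's margin of 1.9 kcal/mol.

With the class known, -21.6 kcal/mol plus 0.7 kcal/mol comes to -20.9 kcal/mol, which leaves 0.2 kcal/mol to the computed -20.7 kcal/mol, inside the class's margin of 0.4 kcal/mol; of the two the class's rule lands nearer. B3LYP-D3(BJ)/def2-SVP puts this step's electronic reaction energy too high: on the same geometries ωB97M-V/def2-TZVP gives -29.0 kcal/mol.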